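I start with what is drawn. The diene is `CO/[CH:4]=[CH:6]\[CH:7]=[CH2:8]`. C4 carries a methoxy group, and C8 is a plain methylene end. The other molecule is `N#C[CH:1]=[CH2:5]`. C1 carries the cyano group, and C5 is its methylene end. Two bonds form, C8-C5 and C4-C1. That closes a ring, and the product is `CO[C@H:4]1[CH:6]=[CH:7][CH2:8][CH2:5][C@@H:1]1C#N`, with the methoxy carbon next to the cyano carbon. The reacting atoms form a ring of six atoms at the saddle point, and the path is the endo one.

What would I expect without numbers? The forecaster reasoned that the methoxy oxygen pushes density toward C8. It reasoned that the cyano group pulls density away from C5. This matching of polarity should lower the barrier against an unactivated pair. The forecaster thought that the cis methoxy group on C4 would raise it again somewhat. For the reaction energy, the forecaster argued that trading two pi bonds for two sigma bonds should release much energy. It reasoned that the conjugation given up in both partners would take some of that back.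

Now I need a convention: the level is ωB97M-V/def2-TZVP//B3LYP-D3(BJ)/def2-SVP in the gas phase and the energies are given in electronic energy, unless something else is named; a barrier is counted from the separated molecules. The saddle point has a barrier in electronic energy above the separated molecules at ωB97M-V/def2-TZVP//B3LYP-D3(BJ)/def2-SVP in the gas phase that comes to 20.3 kcal/mol. The blind forecast of 18.0 kcal/mol for the barrier in electronic energy above the separated molecules at ωB97M-V/def2-TZVP//B3LYP-D3(BJ)/def2-SVP in the gas phase was 2.3 kcal/mol too low. On the energy of the whole step: the blind forecast of -38.0 kcal/mol for the reaction energy in electronic energy between the separate, relaxed molecules of the two sides at ωB97M-V/def2-TZVP//B3LYP-D3(BJ)/def2-SVP in the gas phase was 7.1 kcal/mol too high.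

Next I change the kind of energy. Zero-point energy is the vibrational energy that a molecule keeps even in its lowest vibrational state. I note that going from electronic energy to electronic energy with zero-point energy at B3LYP-D3(BJ)/def2-SVP in the gas phase raises the barrier, counted from the separated molecules, by 2.1 kcal/mol. For the enthalpy, going from electronic energy to enthalpy at B3LYP-D3(BJ)/def2-SVP in the gas phase moves the barrier, counted from the separated molecules, by 1.0 kcal/mol, which counts as about the same. Then comes a barrier in free energy (harmonic, 1 atm) above the separated molecules at ωB97M-V/def2-TZVP//B3LYP-D3(BJ)/def2-SVP in the gas phase that comes to 36.0 kcal/mol. With the low modes treated otherwise I get a barrier in free energy (low modes after Grimme, 1 atm) above the separated molecules at ωB97M-V/def2-TZVP//B3LYP-D3(BJ)/def2-SVP in the gas phase that comes to 35.9 kcal/mol. The other standard state gives a barrier in free energy (harmonic, 1 M) above the separated molecules at ωB97M-V/def2-TZVP//B3LYP-D3(BJ)/def2-SVP in the gas phase that comes to 34.1 kcal/mol.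

Now the level, on the same geometries: with the saddle point and the minima on both sides kept as optimised at B3LYP-D3(BJ)/def2-SVP, the barrier in electronic energy above the separated molecules in the gas phase comes to 13.4 kcal/mol at B3LYP-D3(BJ)/def2-SVP, 19.2 kcal/mol at M06-2X/def2-TZVP, 11.2 kcal/mol at PBE0-D3(BJ)/def2-SVP, 14.0 kcal/mol at PBE0-D3(BJ)/def2-TZVP and 20.3 kcal/mol at ωB97M-V/def2-TZVP. Last, the medium. For the one solvent model, going from the gas phase to a conductor-like polarizable continuum model of toluene at B3LYP-D3(BJ)/def2-SVP, in electronic energy, moves the barrier, counted from the separated molecules, by 0.2 kcal/mol, which counts as about the same. For the other, going from the gas phase to a conductor-like polarizable continuum model of acetonitrile at B3LYP-D3(BJ)/def2-SVP, in electronic energy, moves the barrier, counted from the separated molecules, by 0.4 kcal/mol, which counts as about the same.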